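Begin with what the drawing settles and nothing more. The reaction, for the member with the 4-acetylphenyl group, is `CC(=O)c1ccc([S@@:7](=O)[O:6][CH2:2][CH:4]=[CH2:3])cc1>>CC(=O)c1ccc([S@:7](=O)([CH2:3][CH:4]=[CH2:2])=[O:6])cc1`. In the reactant `[CH2:3]=[CH:4][CH2:2][O:6][S@:7](=O)c1ccc(C(C)=O)cc1`, S7 bears three groups: an oxygen drawn double, the aromatic ring, and O6, which links it to the allyl chain through C2. Along that chain, C2 is a methylene end, C4 stands in the middle and C3 is the terminal alkene carbon. Across the arrow, C3-S7 forms and C2-O6 breaks, and the reacting atoms form a ring of five at the transition state. In the same step, C3-C4 drops to a single bond, and C4-C2 and O6-S7 each rise to a double bond.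

The second member, `[CH2:3]=[CH:4][CH2:2][O:6][S@:7](=O)c1ccc(C(=O)OC)cc1`, differs in one place: the group on S7 is 4-(methoxycarbonyl)phenyl where the first has 4-acetylphenyl. S7 is a reacting atom, but the ring bonded to it is the same in both. The acetyl group and the ester group each stand para to S7. What has to be known is whether a change at that position reaches the barrier at all, and by how much.

The forecaster reasoned that S7 would take on electron density at the transition state. It reasoned that a para acceptor should stabilise that transition state. The forecaster thought the acetyl group a slightly stronger acceptor than the ester group. It argued that the ester oxygen would dampen the pull of its carbonyl on the ring. The forecaster expected the acetylphenyl member to have the very slightly lower barrier. It judged the two groups too alike and too distant to set the barriers apart, so it expected the two barriers to come out about the same.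

Unless something else is named, an energy here is an electronic energy at ωB97M-V/def2-TZVP on geometries from B3LYP-D3(BJ)/def2-SVP in the gas phase, and a barrier is counted from the reactant at its lowest located minimum. The blind forecast that the two barriers would come out about the same does not hold: the barrier in electronic energy above the reactant at its lowest located minimum at ωB97M-V/def2-TZVP//B3LYP-D3(BJ)/def2-SVP in the gas phase for the 4-acetylphenyl member, 34.7 kcal/mol, is lower than that for the 4-(methoxycarbonyl)phenyl member, 36.2 kcal/mol. On the size of the difference, the blind forecast of 0.3 kcal/mol for the gap between the two barriers in electronic energy above the reactant at its lowest located minimum at ωB97M-V/def2-TZVP//B3LYP-D3(BJ)/def2-SVP in the gas phase came out 1.2 kcal/mol too small. Read from one member to the other, the barrier in electronic energy above the reactant at its lowest located minimum at ωB97M-V/def2-TZVP//B3LYP-D3(BJ)/def2-SVP in the gas phase of the 4-acetylphenyl member lies 1.5 kcal/mol below that of the 4-(methoxycarbonyl)phenyl member.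

What do the transition states themselves look like? Here the bonds have to be taken one at a time. The charges are IAO charges and the bond orders are of Wiberg's kind, in the IAO basis, at B3LYP-D3(BJ)/def2-SVP. The varied group stands on S7. The bond to ask about is C3-S7, and then C2-O6. How far has each come in each member? At the transition state of the 4-acetylphenyl member, C3-S7 is less advanced than C2-O6, and C2-O6 is further along than C3-S7 at the transition state of the 4-(methoxycarbonyl)phenyl member. Where on the path do the saddle points lie? The transition state is central in both members. And what of the shares of bond change and the charges, member against member? The two members are about the same in the share of its change in bond order that C3-S7 has made, the share of its change in bond order that C2-O6 has made, the charge on C3, the charge on C2, the charge on O6 and the charge on S7, all at the transition state.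

Where does each step end? The acetyl product is drawn as `[CH2:2]=[CH:4][CH2:3][S:7](=O)(=[O:6])c1ccc(C(C)=O)cc1`, with two oxygens on S7 and the chain joined through C3. The reaction energy in electronic energy between the separate, relaxed molecules of the two sides at ωB97M-V/def2-TZVP//B3LYP-D3(BJ)/def2-SVP in the gas phase for the 4-(methoxycarbonyl)phenyl member, -11.7 kcal/mol, is higher than that for the 4-acetylphenyl member, -13.1 kcal/mol.

Last, what does the method of the geometries give for the two barriers? The barrier in electronic energy above the reactant at its lowest located minimum at B3LYP-D3(BJ)/def2-SVP in the gas phase for the 4-acetylphenyl member, 33.3 kcal/mol, is lower than that for the 4-(methoxycarbonyl)phenyl member, 35.0 kcal/mol.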